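`C[Si:2](C)(C)[C@@H:8]1[CH:9]=[CH:7][CH:5]=[C:6]1c1ccco1`

A: Start with the ring as drawn. It has five atoms: C8, C9, C7, C5 and C6. The trimethylsilyl group sits on C8, the one saturated ring carbon, which also bears a hydrogen. Its neighbour C6 carries the furyl group and has no hydrogen. The double bonds of the ring are C7-C9 and C6-C5. The whole step is `C[Si:2](C)(C)[C@@H:8]1[CH:9]=[CH:7][CH:5]=[C:6]1c1ccco1>>C[Si:2](C)(C)[C@:6]1(c2ccco2)[CH:8]=[CH:9][CH:7]=[CH:5]1`.

B: What has to change to get from one side to the other?

A: Si2-C8 breaks and Si2-C6 forms. C8-C9 and C5-C7 each rise to a double bond, while C6-C5 and C7-C9 each drop to a single bond. So silicon moves to the neighbouring ring carbon, and the two double bonds of the ring move with it. In the product, silicon and the furyl group share C6, and C8 keeps its hydrogen.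

B: Does the furan take part?

A: None of its bonds stands among those that change, and no hydrogen moves either.

B: What would one expect from these structures alone?

A: The forecaster reasoned that silicon can bridge two carbons. It expected the forming and the breaking bond to be present together in a single transition state, so the two should change together along a path in one stage.

B: And the position of that transition state?

A: The forecaster argued that the furan would lose its conjugation with the diene in the product. It expected the step to be uphill for that reason, and it reasoned that this would push the transition state toward the product side, making it late.

B: What would that do to the barrier?

A: The forecaster assumed that a silyl shift would have an intrinsic barrier of its own. It expected the uphill penalty to add to this, so the barrier should lie above the value for unsubstituted cases.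

B: Then let us walk the path. What are the terms?

A: Two conventions apply. What follows is electronic energy at B3LYP-D3(BJ)/def2-SVP in the gas phase wherever nothing else is named, with each barrier counted from the minimum at the reactant end of the path. Charges are IAO charges and bond orders are Wiberg bond orders in the IAO basis.

B: What is there to look at on the reactant side of the top?

A: The distance from silicon to each of the two ring carbons. 23% into the stretch of the path in which the bonds change, the electronic energy at B3LYP-D3(BJ)/def2-SVP in the gas phase stands at 11.8 kcal/mol above the minimum at the reactant end of the path; Si2-C6 is 2.48 Å long (bond order 0.12), Si2-C8 is 2.05 Å long (0.62).

B: How high is the top itself?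

A: The climb comes out as a barrier in electronic energy above the minimum at the reactant end of the path at B3LYP-D3(BJ)/def2-SVP in the gas phase that comes to 17.4 kcal/mol. Beside it stands a barrier in electronic energy above the minimum at the reactant end of the path at ωB97M-V/def2-TZVP//B3LYP-D3(BJ)/def2-SVP in the gas phase that comes to 15.4 kcal/mol. On the height, the blind forecast of 18.0 kcal/mol for the barrier in electronic energy above the minimum at the reactant end of the path at B3LYP-D3(BJ)/def2-SVP in the gas phase lies 0.6 kcal/mol over the calculated value and counts as a hit.

B: Where on the path does that top lie?

A: The transition state comes at 51% of the stretch of the path in which the bonds change. The blind forecast that the transition state would be late does not hold: judged by how far the bond changes have come, the transition state is central.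

B: And on the product side of the top?

A: The same two silicon contacts are the thing to read. 76% into the stretch of the path in which the bonds change, the electronic energy at B3LYP-D3(BJ)/def2-SVP in the gas phase stands at 13.3 kcal/mol above the minimum at the reactant end of the path; Si2-C6 is 2.07 Å long (bond order 0.57), Si2-C8 is 2.47 Å long (0.14).

B: Do the two bonds change one after the other, or together?

A: Each has its own midpoint on the path: Si2-C8 reaches half of its change at 48% of the stretch of the path in which the bonds change, and Si2-C6 reaches half of its change at 52% of that stretch. The blind forecast that the two bonds would change together along the path holds: along the path Si2-C8 and Si2-C6 change together.

B: And the shape of the path as a whole?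

A: The forecast that the path would run in one stage holds: along the path the bonds change in one stage.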